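Which bonds have to be made and broken in `[CH3:6][OH:1].COC[C:7](c1ccccn1)=[O:3]>>[CH2:6]=[O:1].COC[C@H:7](c1ccccn1)[OH:3]`?

As drawn, from left to right, this step is an uncatalysed transfer of two hydrogens from an alcohol to a carbonyl group.

Two bonds break, H6-C6 and O1-H1, and two bonds form, H6-C7 and H1-O3. C6-O1 rises to a double bond, and C7-O3 drops to a single bond. Each of the two hydrogens, H6 and H1, leaves one molecule and ends on the other.

Which molecule gives up these hydrogens? The alcohol `[CH3:6][OH:1]` is methanol, the smallest of its kind. Its carbon C6 carries three hydrogens, and H6 is the one that changes partner. Its oxygen O1 carries H1. The two heavy atoms of this molecule are both reacting atoms, and there is no further group on either of them.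

Which molecule takes them up? The partner `COC[C:7](=[O:3])c1ccccn1` is a ketone. Its carbonyl carbon C7 carries O3 by a double bond and two further groups. One is a methoxymethyl group, a methylene joined to the oxygen of a methoxy group. The other is a pyridine ring, six-membered with one nitrogen, bonded to C7 through the ring carbon next to that nitrogen. Neither C7 nor O3 carries a hydrogen here. The bonds of the ring and of the methoxymethyl group stand outside the list of changes.

What is new on the product side? In `[CH2:6]=[O:1]`, formaldehyde, C6 now bears two hydrogens and a double bond to O1. In `COC[C@@H:7]([OH:3])c1ccccn1`, a secondary alcohol, C7 now bears the former H6 and O3 bears the former H1, and C7 is drawn as a stereocentre with one configuration.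

Barriers from the separated molecules, in electronic energy, in the gas phase, on geometries optimised at B3LYP-D3(BJ)/def2-SVP.

The barrier of this step: 23.2 kcal/mol at B3LYP-D3(BJ)/def2-SVP; 32.1 kcal/mol at ωB97M-V/def2-TZVP; the move, +8.9 kcal/mol.

Its class, 75 steps computed alike, has a median of +9.1 kcal/mol for that change, with eight of ten from +8.6 kcal/mol to +9.8 kcal/mol: this step lies inside that span.

A next step of this class computed alike: its barrier at B3LYP-D3(BJ)/def2-SVP plus the class's median, give or take 0.7 kcal/mol, is what to expect at ωB97M-V/def2-TZVP: it held in eight of ten or more of these steps.

For this step the sum is 32.3 kcal/mol and the barrier at ωB97M-V/def2-TZVP 32.1 kcal/mol: 0.2 kcal/mol apart, within the allowance; with nothing added the two barriers lie 8.9 kcal/mol apart; this step is one of the 75 steps counted.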